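Start with what sits on each atom in this reaction as drawn: `[H]/N=[CH:4]\[N:9]=[C:5](N)[NH2:7]>>N[C:5]#[N:9].[H]/N=[CH:4]\[NH2:7]`. C4 is a carbon with one hydrogen on it. It carries an imine nitrogen with its own hydrogen, and its other neighbour is N9. N9 is the single atom that links C4 to C5, and it is double bonded to C5. C5 carries two amino groups, and one of them is N7. Counting along the chain, N7 sits three bonds away from C4.

Now read across the arrow. On the right N7 is attached to C4, so N7-C4 is a new bond. C4-N9 breaks and C5-N7 breaks, which makes one bond formed and two broken. C5-N9 is drawn double on the left and triple on the right, in the fragment `[N:9]#[C:5]N`, which keeps the other amino group. The second fragment is `[H]/N=[CH:4]\[NH2:7]`, with C4, its imine nitrogen and N7 as the new amino group. The imine nitrogen on C4 and the other amino group on C5 keep their places. One molecule goes in and two come out, and the reacting atoms N7, C4, N9 and C5 form a ring of four atoms at the transition state.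

A chemist with only these drawings has something to go on, and so did the forecaster. From the structures one would expect this ring to be a poor place to pass through, since three bonds should change around it with bad overlap. The forecaster argued that the reactant would give up the stabilisation of its conjugated fragments on the way to the ring. The forecaster expected a hard climb for both reasons. The forecaster reasoned that the nucleophilic amine N7 would close onto the electrophilic carbon C4 first, and that C4-N9 and C5-N7 would let go only after that. The transition state should then lie roughly midway in overall progress. The path should run in two stages, a bond-forming stage and then a bond-breaking stage.

So much for what a pencil can do; now the calculation. Unless something else is named, an energy here is an electronic energy at B3LYP-D3(BJ)/def2-SVP in the gas phase, and a barrier is counted from the minimum at the reactant end of the path. Charges are IAO charges and bond orders are Wiberg bond orders in the IAO basis.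

The first place to look is the four-atom ring partway up the climb, at the three ring bonds that are on the list of changes. Where do they stand? At 50% of the stretch of the path in which the bonds change the electronic energy at B3LYP-D3(BJ)/def2-SVP in the gas phase is 76.5 kcal/mol above the minimum at the reactant end of the path, with N7-C4 at 1.73 Å (bond order 0.55), C4-N9 at 1.91 Å (0.53), C5-N7 at 1.49 Å (0.87).

Next comes the top of the climb. The transition state lies at 59% of the stretch of the path in which the bonds change. The calculation gives a barrier of 79.1 kcal/mol in electronic energy above the minimum at the reactant end of the path at B3LYP-D3(BJ)/def2-SVP in the gas phase. Beside it stands a barrier of 78.0 kcal/mol in electronic energy above the minimum at the reactant end of the path at ωB97M-V/def2-TZVP//B3LYP-D3(BJ)/def2-SVP in the gas phase. The blind forecast of 44.0 kcal/mol for the barrier in electronic energy above the minimum at the reactant end of the path at B3LYP-D3(BJ)/def2-SVP in the gas phase came out 35.1 kcal/mol too low. The place of the top on the path is the other matter: the blind forecast that the transition state would be central holds: judged by how far the bond changes have come, the transition state is central.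

Do the three bonds change together, or one after the other? Each bond can be timed along the stretch on its own. N7-C4 is half changed at 51% of the stretch of the path in which the bonds change, C4-N9 is half changed at 48% of that stretch, and C5-N7 is half changed at 69% of that stretch. The structure at the top can be read the same way: at the transition state, N7-C4 is further along than C5-N7, and at the transition state, C4-N9 is further along than C5-N7. The blind forecast that N7-C4 would change before C4-N9 along the path stays open: the calculation does not settle it. As for the shape of the whole path, the forecast that the path would run in two stages does not hold: the path has a single stage.

One more stop is worth making on the far side of the top, to read the new bond and the two breaking bonds again. At 74% of the stretch of the path in which the bonds change the electronic energy at B3LYP-D3(BJ)/def2-SVP in the gas phase is 72.3 kcal/mol above the minimum at the reactant end of the path, with N7-C4 at 1.51 Å (bond order 0.90), C4-N9 at 2.23 Å (0.12), C5-N7 at 1.75 Å (0.44). At 74% of that stretch the path is not yet at its end: the energy there lies 54.1 kcal/mol above the minimum at the product end of the path. The whole step comes with a reaction energy in electronic energy between the minima at the two ends of the path at B3LYP-D3(BJ)/def2-SVP in the gas phase that comes to 18.2 kcal/mol.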